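`C[C:2](=[O:1])[C@@H:3](CC#N)[SiH3:8]`

In the reactant, C3 carries the silyl group, one hydrogen and a methylene group that ends in the cyano group. C3 is also bonded to the carbonyl carbon C2, which bears a methyl group and the oxygen O1. The silicon atom Si8 therefore sits on the carbon next to the carbonyl group, and O1 is two bonds away from C3. The reaction as drawn is `C[C:2](=[O:1])[C@@H:3](CC#N)[SiH3:8]>>C/[C:2]([O:1][SiH3:8])=[CH:3]/CC#N`. As drawn, from left to right, this step is a 1,3-shift of a silyl group from carbon to oxygen. Reading the two sides against each other, Si8-O1 is the new bond and Si8-C3 breaks. C3-C2 rises to a double bond, and C2-O1 drops to a single bond. In the product, O1 carries the silyl group, C2 keeps its methyl group, and C3 keeps its hydrogen and the chain with the cyano group.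

How high does the saddle point between these two structures lie? From which point is that height counted? How far does the number move when the level of theory or the medium changes? For the energies that follow, unless something else is named, an energy here is an electronic energy at ωB97M-V/def2-TZVP on geometries from B3LYP-D3(BJ)/def2-SVP in the gas phase, and a barrier is counted from the reactant at its lowest located minimum. On this count, the calculation finds a barrier in electronic energy above the reactant at its lowest located minimum at ωB97M-V/def2-TZVP//B3LYP-D3(BJ)/def2-SVP in the gas phase that comes to 30.3 kcal/mol.

The path also has a minimum at its reactant end, and that minimum is a starting point of its own. Counted from there, the saddle point stands at a barrier in electronic energy above the minimum at the reactant end of the path at ωB97M-V/def2-TZVP//B3LYP-D3(BJ)/def2-SVP in the gas phase that comes to 30.4 kcal/mol.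

What happens when the structures stay in place and only the method for the energy is exchanged? With the saddle point and the minima on both sides kept as optimised at B3LYP-D3(BJ)/def2-SVP, the barrier in electronic energy above the reactant at its lowest located minimum in the gas phase comes to 34.0 kcal/mol at B3LYP-D3(BJ)/def2-SVP, 31.4 kcal/mol at M06-2X/def2-TZVP, 33.0 kcal/mol at ωB97X-D/def2-TZVP and 30.3 kcal/mol at ωB97M-V/def2-TZVP. Each of the two remaining levels can then be placed beside the level of the geometries. Set against B3LYP-D3(BJ)/def2-SVP, M06-2X/def2-TZVP//B3LYP-D3(BJ)/def2-SVP lowers the barrier, counted from the reactant at its lowest located minimum, by 2.6 kcal/mol, both in electronic energy in the gas phase. In the second comparison, set against B3LYP-D3(BJ)/def2-SVP, ωB97X-D/def2-TZVP//B3LYP-D3(BJ)/def2-SVP moves the barrier, counted from the reactant at its lowest located minimum, by 1.0 kcal/mol, which counts as about the same, both in electronic energy in the gas phase.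

Four last comparisons concern the surroundings of the molecule. Going from the gas phase to a conductor-like polarizable continuum model of acetonitrile at B3LYP-D3(BJ)/def2-SVP, in electronic energy, moves the barrier, counted from the reactant at its lowest located minimum, by 0.7 kcal/mol, which counts as about the same. With the second model of this solvent, going from the gas phase to the SMD (solvation model based on density) continuum model of acetonitrile at B3LYP-D3(BJ)/def2-SVP, in electronic energy, moves the barrier, counted from the reactant at its lowest located minimum, by 0.1 kcal/mol, which counts as about the same. Going from the gas phase to a conductor-like polarizable continuum model of toluene at B3LYP-D3(BJ)/def2-SVP, in electronic energy, moves the barrier, counted from the reactant at its lowest located minimum, by 0.4 kcal/mol, which counts as about the same. With the second model, going from the gas phase to the SMD (solvation model based on density) continuum model of toluene at B3LYP-D3(BJ)/def2-SVP, in electronic energy, moves the barrier, counted from the reactant at its lowest located minimum, by 0.1 kcal/mol, which counts as about the same.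

The path ends at the product `C/C(=C/CC#N)O[SiH3]`. The step has a reaction energy of -6.8 kcal/mol in electronic energy between the minima at the two ends of the path at B3LYP-D3(BJ)/def2-SVP in the gas phase. The step also has a reaction energy of -8.8 kcal/mol in electronic energy between the minima at the two ends of the path at ωB97M-V/def2-TZVP//B3LYP-D3(BJ)/def2-SVP in the gas phase.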